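On seeing the two structures, the forecaster thought of a single ring-closing addition in which both new bonds would form in one step but not evenly. The forecaster reasoned that the formyl group should pull density out of the alkene and leave the methyl-bearing carbon as the end with the largest share of the empty orbital. The carbon end of the three-atom partner was expected to carry the largest share of the filled orbital. From this the forecaster inferred that the carbon-carbon contact should be the tighter of the two at the saddle point, and that the nitrogen-carbon contact should stay longer. On the height of the climb, the forecaster argued that the three-atom partner should be very reactive toward a conjugated alkene. It reasoned further that the s-cis arrangement of the enal should add a small penalty. With a low climb and a large release of energy expected, the forecaster concluded that the saddle point should come early, with both new bonds still long.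

What do the drawings alone settle? Here partner A is `[CH:9]#[N+:8][NH-:2]`, which bears N2, N8 and C9, and partner B is `C/[CH:1]=[CH:3]/C=O`, which bears C1 and C3. C9-C1 forms and N2-C3 forms, so the product is a five-membered ring holding two nitrogen atoms, with the methyl group and the formyl group on neighbouring ring carbons.

How close have the carbon atoms come at the saddle point? The optimised structure has C9-C1 at 2.20 Å at the transition state. On this distance, the forecast of 2.20 Å for C9-C1 is exactly the calculated value and counts as a hit. And the nitrogen end? There the same structure shows N2-C3 at 2.60 Å. The forecast of 2.50 Å for N2-C3 is 0.10 Å shorter than the calculated value and counts as a hit. For scale, the finished ring has C9-C1 at 1.52 Å at the product end of the path and N2-C3 at 1.47 Å.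

A distance says where the atoms are; what has to be known next is how much bonding there is. For that a convention is needed: charges are IAO charges and bond orders are Wiberg bond orders in the IAO basis, at B3LYP-D3(BJ)/def2-SVP. In these terms, the bond order of C9-C1 at the transition state, 0.31, is larger than that of N2-C3, 0.15. The motion across the saddle point can be asked the same thing, and C9-C1 makes up 80% of the stretching of the two forming bonds in the imaginary mode. Against the product as the yardstick, the two forming bonds have made 23% of their change in bond order on average at the transition state. Where on the path does that put the saddle point? The blind forecast that the transition state would be early holds: the transition state is early.

Does charge pass between the molecules? In the calculation, partner A has given up 0.13 e of charge at the transition state. The frontier orbitals can be set beside that: the gap from the HOMO of partner B to the LUMO of partner A at B3LYP-D3(BJ)/def2-SVP, 6.3 eV, is larger than the gap from the HOMO of partner A to the LUMO of partner B at B3LYP-D3(BJ)/def2-SVP, 4.8 eV.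

What remains is the height, and an energy means nothing until its convention is fixed: the level is ωB97X-D/def2-TZVP//B3LYP-D3(BJ)/def2-SVP in the gas phase and the energies are given in electronic energy, unless something else is named; a barrier is counted from the separated molecules. What does it cost to bend each molecule into its shape at the saddle point, and what comes back from their contact? At the level of the geometry, the 8.6 kcal/mol of electronic energy to distort partner A, the 5.8 kcal/mol of electronic energy to distort partner B and the electronic interaction energy of -13.1 kcal/mol between them add up to the barrier of 1.3 kcal/mol in electronic energy above the separated molecules at B3LYP-D3(BJ)/def2-SVP in the gas phase. The end of the path is marked by a reaction energy of -60.3 kcal/mol in electronic energy between the separate, relaxed molecules of the two sides at ωB97X-D/def2-TZVP//B3LYP-D3(BJ)/def2-SVP in the gas phase. With the energies refined on that geometry, the computed climb is a barrier of 7.2 kcal/mol in electronic energy above the separated molecules at ωB97X-D/def2-TZVP//B3LYP-D3(BJ)/def2-SVP in the gas phase. Set against that number, the blind forecast of 10.5 kcal/mol for the barrier in electronic energy above the separated molecules at ωB97X-D/def2-TZVP//B3LYP-D3(BJ)/def2-SVP in the gas phase lies 3.3 kcal/mol over the calculated value.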